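`COC(OC)[C:9]([S:6][CH2:2][CH:5]=[CH2:4])=[CH2:8]`

The ring in which the bonds change has six atoms at the transition state, C8, C9, S6, C2, C5 and C4, in the shape of a boat, and it belongs to the step `COC(OC)[C:9]([S:6][CH2:2][CH:5]=[CH2:4])=[CH2:8]>>COC(OC)[C:9](=[S:6])[CH2:8][CH2:4][CH:5]=[CH2:2]`. The reactant, `[CH2:4]=[CH:5][CH2:2][S:6][C:9](=[CH2:8])C(OC)OC`, is a sulfide: S6 carries two carbon groups. One is a substituted vinyl unit, in which C9 is double-bonded to the terminal methylene C8. C9 also bears the dimethoxymethyl group, a carbon with two methoxy groups and one hydrogen. The other group on S6 is an allyl unit, in which the methylene C2 is joined to C5, and C5 is double-bonded to the terminal methylene C4. Read along the reactant, C8, C9, S6, C2, C5 and C4 form an open chain of six atoms with an alkene at each end. The two outer carbons of that chain, C8 and C4, are the atoms that meet. C8-C4 forms, a new carbon-carbon bond, and S6-C2 breaks. That accounts for one bond made and one bond lost. The four bonds between them change their order: C9-S6 rises to a double bond, C2-C5 rises to a double bond, C8-C9 drops to a single bond and C5-C4 drops to a single bond. The product, `[CH2:2]=[CH:5][CH2:4][CH2:8][C:9](=[S:6])C(OC)OC`, is a thioketone, with S6 double-bonded to C9 and the dimethoxymethyl group still on C9. The allyl unit has passed from S6 to C8 with its ends exchanged: it was attached through C2 and is now attached through C4, and C2 has become the terminal methylene of an alkene. Each number in a solvent rests on single points at the gas-phase geometries, in electronic energy at B3LYP-D3(BJ)/def2-SVP, and is set against the gas phase; the barrier is counted from the minimum at the reactant end of the path; up to 0.5 kcal/mol counts as about the same. The calculation gives this step a barrier of 23.7 kcal/mol in the gas phase. The conductor-like model lowers the barrier by 1.0 kcal/mol in acetonitrile and lowers it by 0.5 kcal/mol in toluene: the second counts as about the same as in the gas phase. SMD lowers the barrier by 1.1 kcal/mol in acetonitrile and lowers it by 0.9 kcal/mol in toluene. For each solvent the two continuum models, the conductor-like one and SMD, give barriers within 0.5 kcal/mol of each other. The charges are IAO charges. The labelled atoms are the six chain atoms as drawn, C8, C9, S6, C2, C5 and C4, at which C8-C4 forms, S6-C2 breaks, C9-S6 and C2-C5 rise to double bonds, and C8-C9 and C5-C4 drop to single bonds. At the transition state the labelled atoms bear 0.28 e less charge, signs aside, than at the reactant end of the path. In every 100 steps computed alike whose labelled atoms bear over 0.10 e less charge, signs aside, at the transition state, acetonitrile in the conductor-like model lowers the barrier in 31, raises it in 32 and leaves it about the same in 37: this step belongs to the 31 with the lower barrier; in SMD acetonitrile lowers this step's barrier.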